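In `O=[N+]([O-])c1cccc([C:2]#[N+:7][CH-:9][C:8](C(F)(F)F)=[CH2:4])c1>>O=[N+]([O-])c1cccc([C:2]2=[N:7][CH:9]=[C:8](C(F)(F)F)[CH2:4]2)c1`, one bond has to be made, C2-C4, and no bond is drawn as broken. C2 carries the benzene ring with its nitro group and stands in a triple bond to N7, which bears the formal positive charge. C9 bears the formal negative charge and joins N7 to C8, and C8 carries the trifluoromethyl group and stands in a double bond to the methylene end C4. As drawn, C8-C4 drops to a single bond and C9-C8 rises to a double bond, while C2-N7 is triple on the left and double on the right. Closing C2-C4 gives a five-membered ring of C2, N7, C9, C8 and C4 in the product, with no formal charge on N7 or C9. As drawn, from left to right, this step is a 1,5-electrocyclisation of a C-vinyl nitrile ylide.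

The saddle point of this step and the minima on both sides were optimised at B3LYP-D3(BJ)/def2-SVP in the gas phase, and every other level is a single point on those structures. Unless something else is named, barriers are counted from the reactant at its lowest located minimum and given in electronic energy, in the gas phase, at B3LYP-D3(BJ)/def2-SVP. Two questions stay open. How high is the barrier to closing C2-C4 at each level? And what does each change of level do to that barrier?

The first change touches the basis set alone: in electronic energy in the gas phase, the change from B3LYP-D3(BJ)/def2-SVP to B3LYP-D3(BJ)/6-31G(d)//B3LYP-D3(BJ)/def2-SVP lowers the barrier, counted from the reactant at its lowest located minimum, by 1.2 kcal/mol. The next level brings a new functional and keeps that basis set: in electronic energy in the gas phase, the change from B3LYP-D3(BJ)/def2-SVP to M06-2X/6-31G(d)//B3LYP-D3(BJ)/def2-SVP moves the barrier, counted from the reactant at its lowest located minimum, by 0.4 kcal/mol: the two values count as about the same. A third functional then enters on the geometry's own basis set: in electronic energy in the gas phase, the change from B3LYP-D3(BJ)/def2-SVP to ωB97X-D/def2-SVP//B3LYP-D3(BJ)/def2-SVP moves the barrier, counted from the reactant at its lowest located minimum, by 1.0 kcal/mol: the two values count as about the same. With that functional, the last change touches the basis set as well: in electronic energy in the gas phase, the change from B3LYP-D3(BJ)/def2-SVP to ωB97X-D/def2-TZVP//B3LYP-D3(BJ)/def2-SVP lowers the barrier, counted from the reactant at its lowest located minimum, by 2.4 kcal/mol.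

Now the barriers themselves. For the closure of C2-C4, one set of structures, the saddle point and the minima on both sides as optimised at B3LYP-D3(BJ)/def2-SVP, gives a barrier in electronic energy above the reactant at its lowest located minimum in the gas phase of 13.2 kcal/mol at B3LYP-D3(BJ)/def2-SVP, 14.3 kcal/mol at B3LYP/def2-SVP, 12.0 kcal/mol at B3LYP-D3(BJ)/6-31G(d), 12.8 kcal/mol at M06-2X/6-31G(d), 12.2 kcal/mol at ωB97X-D/def2-SVP and 10.8 kcal/mol at ωB97X-D/def2-TZVP.

Now the reaction energies, for the same step from the open chain to the five-membered ring. The closure of the ring comes with a reaction energy that comes to -43.9 kcal/mol between the reactant and the product, each at its lowest located minimum, in electronic energy at B3LYP-D3(BJ)/def2-SVP in the gas phase. The first single point beside it carries a reaction energy that comes to -43.0 kcal/mol between the reactant and the product, each at its lowest located minimum, in electronic energy at B3LYP/def2-SVP//B3LYP-D3(BJ)/def2-SVP in the gas phase. Then comes a reaction energy that comes to -45.9 kcal/mol between the reactant and the product, each at its lowest located minimum, in electronic energy at B3LYP-D3(BJ)/6-31G(d)//B3LYP-D3(BJ)/def2-SVP in the gas phase. The same step carries a reaction energy that comes to -51.5 kcal/mol between the reactant and the product, each at its lowest located minimum, in electronic energy at M06-2X/6-31G(d)//B3LYP-D3(BJ)/def2-SVP in the gas phase. Next stands a reaction energy that comes to -52.7 kcal/mol between the reactant and the product, each at its lowest located minimum, in electronic energy at ωB97X-D/def2-SVP//B3LYP-D3(BJ)/def2-SVP in the gas phase. The calculation closes the series with a reaction energy that comes to -52.3 kcal/mol between the reactant and the product, each at its lowest located minimum, in electronic energy at ωB97X-D/def2-TZVP//B3LYP-D3(BJ)/def2-SVP in the gas phase.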